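How do I read this step from its structures, and which bonds change between which atoms?

Start with the groups on and next to the reacting atoms, as drawn: `Fc1c(F)c(F)c([C:9]([CH:6]=[CH2:1])=[N+:3]=[N-:8])c(F)c1F>>Fc1c(F)c(F)c([C:9]2=[CH:6][CH2:1][N:8]=[N:3]2)c(F)c1F`. The step drawn here, read from left to right, is a 1,5-electrocyclisation of a vinyldiazo compound to a 3H-pyrazole.

In the reactant, C9 is the diazo carbon. It has three partners: the nitrogen N3, the vinyl carbon C6 and a phenyl ring with fluorine on each of its five free positions. That ring is joined to C9 through its one carbon without fluorine. N3 is the central nitrogen of the diazo group and carries the formal positive charge, while N8 is the terminal nitrogen and carries the formal negative charge. C6 bears one hydrogen and is double-bonded to C1, the methylene end of the vinyl group. C1 and N8 are the two ends of a chain of five atoms, C1, C6, C9, N3 and N8, and they share no bond in the reactant.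

In the product, the new bond C1-N8 forms and the chain becomes a ring of five atoms. C1-C6 and N3-C9 drop to single bonds, and C6-C9 rises to a double bond. C1 is now a ring methylene between C6 and N8. The product is drawn with no formal charge on any atom.

No structure was relaxed in a solvent model: each such model acts on the gas-phase geometries as they are; all barriers rest on electronic energies from B3LYP-D3(BJ)/def2-SVP; each barrier stands above the reactant at its lowest located minimum. For this step a barrier of 23.1 kcal/mol in a conductor-like polarizable continuum model of acetonitrile stands beside one of 22.4 kcal/mol in the SMD (solvation model based on density) continuum model of acetonitrile: the change of model shifts the barrier by -0.7 kcal/mol. In the class as counted, 97 steps, the shifts centre on a median of -0.6 kcal/mol, with eight of ten inside -0.7 kcal/mol to -0.3 kcal/mol; this step, itself counted, lies at the lower edge of that span. If a further step of this class is in question, its barrier in the conductor-like model of acetonitrile less 0.6 kcal/mol stands for the one in the SMD model of acetonitrile, the margin being 0.3 kcal/mol (so far does the span reach from its median); the margin takes up the spread of the shift: how near a continuum model comes to a real solvent is another matter. With this step's own numbers the rule reads 23.1 kcal/mol less 0.6 kcal/mol, or 22.5 kcal/mol; the barrier computed in the SMD model of acetonitrile is 22.4 kcal/mol, and that leaves 0.1 kcal/mol, inside the margin; with nothing taken off the gap would be 0.7 kcal/mol.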